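Start with the step as drawn: `FC(F)(F)O/[CH:6]=[CH:1]/[CH2:4][B:3]1OCCO1>>FC(F)(F)O[C@H:6]([CH:1]=[CH2:4])[B:3]1OCCO1`. What sits on the reacting atoms? On the left, C6 carries the trifluoromethoxy group and is double-bonded to C1, while C4 is a methylene group bearing B3. B3 belongs to a five-membered ring and has two ring oxygens bonded to it. On the right, C6 carries both the trifluoromethoxy group and B3, and C4 is the terminal carbon of a vinyl group. Which bonds change? B3-C6 forms and B3-C4 breaks, C4-C1 rises to a double bond and C1-C6 drops to a single bond.

As drawn, from left to right, this step is a 1,3-borotropic shift of an allylboron compound.

What would you expect from these structures alone? The forecaster reasoned that the empty p orbital on boron should accept the allyl electron pair. It reasoned that the two ring oxygens should donate into that same orbital and make boron a poorer acceptor. The forecaster concluded that the shift would have to pay for disrupting this boron-oxygen conjugation at the saddle point.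

And the energy of the product? The forecaster reasoned that the step would trade an internal double bond bearing the oxygen for a less stable terminal vinyl group. It expected some stabilisation from the oxygen next to boron in the product, weakened by the trifluoromethyl group. The forecaster judged that the penalty should slightly outweigh this gain, and it expected a step that ends above its start.

What follows is electronic energy at ωB97M-V/def2-TZVP on geometries from B3LYP-D3(BJ)/def2-SVP in the gas phase wherever nothing else is named, with each barrier counted from the minimum at the reactant end of the path.

How high is the climb? The calculation gives a barrier of 44.3 kcal/mol in electronic energy above the minimum at the reactant end of the path at ωB97M-V/def2-TZVP//B3LYP-D3(BJ)/def2-SVP in the gas phase. The blind forecast of 36.0 kcal/mol for the barrier in electronic energy above the minimum at the reactant end of the path at ωB97M-V/def2-TZVP//B3LYP-D3(BJ)/def2-SVP in the gas phase came out 8.3 kcal/mol too low.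

Now walk through the kinds of energy. Bring in the zero-point energy and you reach a barrier of 43.1 kcal/mol in electronic energy with zero-point energy above the minimum at the reactant end of the path at ωB97M-V/def2-TZVP//B3LYP-D3(BJ)/def2-SVP in the gas phase. Enthalpy comes next, with a barrier of 42.4 kcal/mol in enthalpy above the minimum at the reactant end of the path at ωB97M-V/def2-TZVP//B3LYP-D3(BJ)/def2-SVP in the gas phase.

What is the free energy of activation? It is the difference in free energy between the saddle point and the starting minimum, the quantity that enters the rate constant in transition-state theory.

The harmonic treatment gives a barrier of 46.7 kcal/mol in free energy (harmonic, 1 atm) above the minimum at the reactant end of the path at ωB97M-V/def2-TZVP//B3LYP-D3(BJ)/def2-SVP in the gas phase. With the low modes after Grimme, you read a barrier of 44.9 kcal/mol in free energy (low modes after Grimme, 1 atm) above the minimum at the reactant end of the path at ωB97M-V/def2-TZVP//B3LYP-D3(BJ)/def2-SVP in the gas phase. Switch to the molar standard state, and the harmonic treatment brings a barrier of 46.7 kcal/mol in free energy (harmonic, 1 M) above the minimum at the reactant end of the path at ωB97M-V/def2-TZVP//B3LYP-D3(BJ)/def2-SVP in the gas phase. The Grimme treatment at that standard state brings a barrier of 44.9 kcal/mol in free energy (low modes after Grimme, 1 M) above the minimum at the reactant end of the path at ωB97M-V/def2-TZVP//B3LYP-D3(BJ)/def2-SVP in the gas phase.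

Where does the step lead? The blind forecast of 3.0 kcal/mol for the reaction energy in electronic energy between the minima at the two ends of the path at ωB97M-V/def2-TZVP//B3LYP-D3(BJ)/def2-SVP in the gas phase came out 1.0 kcal/mol too low, which counts as a hit. The geometry method shows a reaction energy of 3.8 kcal/mol in electronic energy between the minima at the two ends of the path at B3LYP-D3(BJ)/def2-SVP in the gas phase. The step has a reaction energy of 4.0 kcal/mol in electronic energy between the minima at the two ends of the path at ωB97M-V/def2-TZVP//B3LYP-D3(BJ)/def2-SVP in the gas phase.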